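How high is the barrier of this step, and how far does that number differ from one level of theory to the next?

Let us begin with the bonds. In `CC(=O)/[CH:7]=[N+:5](/C)[O-:9].CC/[CH:8]=[CH:2]/C=O>>CC[C@@H:8]1[C@@H:7](C(C)=O)[N:5](C)[O:9][C@H:2]1C=O`, C7-C8 forms and O9-C2 forms. C7-N5 drops to a single bond, and C8-C2 drops to a single bond. Now read the two molecules off the drawing: C7 carries the acetyl group, N5 carries the methyl group and O9, C8 carries the ethyl group, and C2 carries the formyl group. In the product, C7, N5, O9, C2 and C8 stand in a ring of five atoms. As drawn, from left to right, this step is a 1,3-dipolar cycloaddition of a nitrone to an alkene.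

The saddle point of this step is exo, with the formyl group as the reference group, and its reacting atoms form a ring of five atoms. That saddle point and the minima on both sides were optimised at B3LYP-D3(BJ)/def2-SVP, and each remaining level is a single point on those geometries. Two questions are open. How high does the saddle point stand above the two molecules, and how much energy separates the two sides?

Here the level is B3LYP-D3(BJ)/def2-SVP in the gas phase, energies are told in electronic energy and a barrier is measured from the separated molecules, save where something else is named. The calculation gives a barrier that comes to 8.1 kcal/mol above the separated molecules, in electronic energy at B3LYP-D3(BJ)/def2-SVP in the gas phase. The whole step comes out with a reaction energy that comes to -21.5 kcal/mol between the separate, relaxed molecules of the two sides, in electronic energy at B3LYP-D3(BJ)/def2-SVP in the gas phase.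

What does M06-2X/def2-TZVP give for the same structures? That single point yields a barrier that comes to 15.6 kcal/mol above the separated molecules, in electronic energy at M06-2X/def2-TZVP//B3LYP-D3(BJ)/def2-SVP in the gas phase. For the whole step it has a reaction energy that comes to -25.6 kcal/mol between the separate, relaxed molecules of the two sides, in electronic energy at M06-2X/def2-TZVP//B3LYP-D3(BJ)/def2-SVP in the gas phase. Now set it beside the starting level: with B3LYP-D3(BJ)/def2-SVP as the reference, M06-2X/def2-TZVP//B3LYP-D3(BJ)/def2-SVP gives a barrier, counted from the separated molecules, that is 7.5 kcal/mol higher, in electronic energy in the gas phase.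

Turn next to PBE0-D3(BJ)/def2-TZVP. Its single point returns a barrier that comes to 12.1 kcal/mol above the separated molecules, in electronic energy at PBE0-D3(BJ)/def2-TZVP//B3LYP-D3(BJ)/def2-SVP in the gas phase. The two sides are separated by a reaction energy that comes to -23.3 kcal/mol between the separate, relaxed molecules of the two sides, in electronic energy at PBE0-D3(BJ)/def2-TZVP//B3LYP-D3(BJ)/def2-SVP in the gas phase. Here the shift is plain to state: with B3LYP-D3(BJ)/def2-SVP as the reference, PBE0-D3(BJ)/def2-TZVP//B3LYP-D3(BJ)/def2-SVP gives a barrier, counted from the separated molecules, that is 4.0 kcal/mol higher, in electronic energy in the gas phase.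

That leaves ωB97X-D/def2-TZVP. The saddle point stands at a barrier that comes to 15.6 kcal/mol above the separated molecules, in electronic energy at ωB97X-D/def2-TZVP//B3LYP-D3(BJ)/def2-SVP in the gas phase. The step as a whole carries a reaction energy that comes to -23.7 kcal/mol between the separate, relaxed molecules of the two sides, in electronic energy at ωB97X-D/def2-TZVP//B3LYP-D3(BJ)/def2-SVP in the gas phase. With B3LYP-D3(BJ)/def2-SVP as the reference, ωB97X-D/def2-TZVP//B3LYP-D3(BJ)/def2-SVP gives a barrier, counted from the separated molecules, that is 7.5 kcal/mol higher, in electronic energy in the gas phase.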